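Groups on and next to the reacting atoms, as drawn in `C=C(/[C:9](C)=[C:8](/C)O)[NH2:4]>>C=C1[C-:9](C)[C@:8](C)(O)[NH2+:4]1`: C8 carries a methyl and a hydroxyl group, C9 a methyl group, and N4 is the nitrogen of an amino group on the carbon bonded to C9. Sorted by what happens to the bonds, this step stands with steps that start from one molecule, from a public data set, recomputed alike, in which likewise a carbon-nitrogen bond forms and a carbon-carbon double bond becomes a single bond. In the steps of one class the same bonds change and the same ones share an atom; the members have at most 10 non-hydrogen atoms.

The reactant is a single open-chain diene with no formal charge. A terminal methylene is double-bonded to the carbon that holds N4, and that carbon is singly bonded to C9, which is double-bonded to C8. Counting along the chain, N4 and C8 have two carbons between them, so a bond joining them closes a ring. C8-N4 forms, and C8-C9 drops to a single bond. The new ring in the product has four members: N4, C8, C9 and the carbon holding the methylene. N4 bears two hydrogens and a formal positive charge between its two ring carbons. C8 is a stereocentre with four single bonds, to its methyl, its hydroxyl, N4 and C9. C9 bears its methyl group and a formal negative charge.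

The geometries come from B3LYP-D3(BJ)/def2-SVP; the barriers, electronic energies in the gas phase, count from the minimum at the reactant end of the path. At M06-2X/def2-TZVP this step's barrier is 64.2 kcal/mol, at ωB97M-V/def2-TZVP 61.7 kcal/mol: a move by -2.5 kcal/mol. The class's own record, 96 steps computed alike: a median move of -1.2 kcal/mol, eight of ten from -2.0 kcal/mol to 0.0 kcal/mol: this step lies under the lower end of that span. Add the class's median to a barrier at M06-2X/def2-TZVP: in eight of ten or more of these steps the sum lay within 1.2 kcal/mol of the barrier at ωB97M-V/def2-TZVP; on a next step of the class allow for as much. If nothing is added, this step's barrier at M06-2X/def2-TZVP is 2.5 kcal/mol off the one at ωB97M-V/def2-TZVP; the sum with the median, 63.0 kcal/mol, is 1.3 kcal/mol off, outside the allowance. This step is itself among the 96 steps counted.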